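The five-membered ring of `CO[C:1](=O)[C@@:8]1(C)[CH:9]=[CH:2][CH:6]=[C:3]1COC(C)=O` has its one saturated carbon at C8, which bears a methyl group and the ester group, attached through its carbonyl carbon C1. Next to C8 stands C3, a ring alkene carbon that bears the acetoxymethyl group. C3 is double-bonded to C6, and C9 is double-bonded to C2. The step as drawn is `CO[C:1](=O)[C@@:8]1(C)[CH:9]=[CH:2][CH:6]=[C:3]1COC(C)=O>>CO[C:1](=O)[C@@:3]1(COC(C)=O)[C:8](C)=[CH:9][CH:2]=[CH:6]1`. As drawn, from left to right, this step is a [1,5]-sigmatropic shift of an acyl group around a cyclopentadiene ring. The bond C1-C8 breaks and the bond C1-C3 forms. C8-C9 rises to a double bond, C6-C2 rises to a double bond, C3-C6 drops to a single bond and C2-C9 drops to a single bond. C3 ends up as the quaternary ring carbon with the ester and acetoxymethyl groups, and C8 ends up as an alkene carbon with the methyl group.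

From the structures one would expect the carbonyl pi system of the ester to interact with the ring fragment and spread charge. The forecaster reasoned that the barrier should therefore be much lower than for a plain alkyl group, but that a carbon-carbon bond would still be largely broken. The acetoxymethyl group on C3 should raise the barrier slightly through mild hindrance and induction, while the methyl group on C8 should help a little by stabilising partial positive character on the ring. The forecaster judged reactant and product to be close isomers. A methyl group on an alkene carbon should give slight stabilisation, while the acetoxymethyl group on the quaternary centre beside the ester should cost a little. The forecaster concluded that these effects would nearly cancel and leave the product marginally downhill.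

Energies are given in electronic energy at ωB97M-V/def2-TZVP//B3LYP-D3(BJ)/def2-SVP in the gas phase, unless something else is named, and a barrier is counted from the reactant at its lowest located minimum. The calculation gives a barrier in electronic energy above the reactant at its lowest located minimum at ωB97M-V/def2-TZVP//B3LYP-D3(BJ)/def2-SVP in the gas phase that comes to 33.9 kcal/mol. The blind forecast of 27.0 kcal/mol for the barrier in electronic energy above the reactant at its lowest located minimum at ωB97M-V/def2-TZVP//B3LYP-D3(BJ)/def2-SVP in the gas phase lies 6.9 kcal/mol under the calculated value.

The reactant end of the path is a minimum of its own, and the count can start there as well. From that minimum the saddle point stands at a barrier in electronic energy above the minimum at the reactant end of the path at ωB97M-V/def2-TZVP//B3LYP-D3(BJ)/def2-SVP in the gas phase that comes to 31.2 kcal/mol.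

The same geometries can also be taken to other levels of theory. Side by side, the barrier in electronic energy above the reactant at its lowest located minimum in the gas phase, always with the saddle point and the minima on both sides as optimised at B3LYP-D3(BJ)/def2-SVP, comes to 32.0 kcal/mol at B3LYP-D3(BJ)/def2-SVP, 32.8 kcal/mol at B3LYP-D3(BJ)/6-31G(d), 32.2 kcal/mol at M06-2X/6-311+G(d,p), 30.6 kcal/mol at PBE0-D3(BJ)/def2-SVP and 33.9 kcal/mol at ωB97M-V/def2-TZVP. Each of these can be set against the level that produced the geometries. First, going from B3LYP-D3(BJ)/def2-SVP to B3LYP-D3(BJ)/6-31G(d)//B3LYP-D3(BJ)/def2-SVP, in electronic energy in the gas phase, moves the barrier, counted from the reactant at its lowest located minimum, by 0.8 kcal/mol, which counts as about the same. Next, going from B3LYP-D3(BJ)/def2-SVP to M06-2X/6-311+G(d,p)//B3LYP-D3(BJ)/def2-SVP, in electronic energy in the gas phase, moves the barrier, counted from the reactant at its lowest located minimum, by 0.2 kcal/mol, which counts as about the same. Finally, going from B3LYP-D3(BJ)/def2-SVP to PBE0-D3(BJ)/def2-SVP//B3LYP-D3(BJ)/def2-SVP, in electronic energy in the gas phase, lowers the barrier, counted from the reactant at its lowest located minimum, by 1.4 kcal/mol.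

The step leads on to the isomer `COC(=O)[C@]1(COC(C)=O)C=CC=C1C`. The path ends with a -2.4 kcal/mol reaction energy in electronic energy between the minima at the two ends of the path at ωB97M-V/def2-TZVP//B3LYP-D3(BJ)/def2-SVP in the gas phase. The geometry's own level gives a -2.3 kcal/mol reaction energy in electronic energy between the minima at the two ends of the path at B3LYP-D3(BJ)/def2-SVP in the gas phase. The relaxed molecules show a -0.2 kcal/mol reaction energy in electronic energy between the separate, relaxed molecules of the two sides at ωB97M-V/def2-TZVP//B3LYP-D3(BJ)/def2-SVP in the gas phase. The blind forecast of -1.0 kcal/mol for the reaction energy in electronic energy between the separate, relaxed molecules of the two sides at ωB97M-V/def2-TZVP//B3LYP-D3(BJ)/def2-SVP in the gas phase lies 0.8 kcal/mol under the calculated value and counts as a hit.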